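`CC(C)C[C:5]1=[CH:9][C:2](=O)[CH2:4]1`

Let us begin with what the drawing gives us. We have a four-membered ring made of C2, C4, C5 and C9. C2 carries a doubly bonded oxygen, C5 carries an isobutyl group, C9 bears one hydrogen, and C4 is a methylene group linking C2 to C5. The double bond of the ring joins C5 and C9. Here is the step as drawn: `CC(C)C[C:5]1=[CH:9][C:2](=O)[CH2:4]1>>CC(C)C[C:5]([CH:9]=[C:2]=O)=[CH2:4]`.

As drawn, from left to right, this step is an electrocyclic ring opening of a cyclobutenone to a vinylketene.

Let us read the bonds off the two sides. C2-C4 breaks, and the ring is gone. C2-C9 rises to a double bond. C5-C4 rises to a double bond, which leaves C4 as a terminal methylene group. C9-C5 drops to a single bond. On the right, C2 stands between C9 and the oxygen, with a double bond to each.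

Three questions go on the board. How high does the saddle point lie above the reactant? Where does the product lie against the reactant? How far do these two numbers differ from one level to the next?

The saddle point and the minima on both sides were optimised at B3LYP-D3(BJ)/def2-SVP in gas phase. Every other level we take up is a single point on those geometries.

Read every energy as electronic energy at B3LYP-D3(BJ)/def2-SVP in the gas phase unless the sentence names something else, and every barrier as measured from the reactant at its lowest located minimum.

For the ring opening, the calculation has a 25.7 kcal/mol barrier above the reactant at its lowest located minimum, in electronic energy at B3LYP-D3(BJ)/def2-SVP in the gas phase. On the product side we write down a reaction energy of -2.4 kcal/mol between the reactant and the product, each at its lowest located minimum, in electronic energy at B3LYP-D3(BJ)/def2-SVP in the gas phase.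

We take the other levels in the order their names suggest, and the opening next has a 26.5 kcal/mol barrier above the reactant at its lowest located minimum, in electronic energy at B3LYP/def2-SVP//B3LYP-D3(BJ)/def2-SVP in the gas phase. The product side comes out with a reaction energy of -1.2 kcal/mol between the reactant and the product, each at its lowest located minimum, in electronic energy at B3LYP/def2-SVP//B3LYP-D3(BJ)/def2-SVP in the gas phase. Set against B3LYP-D3(BJ)/def2-SVP, B3LYP/def2-SVP//B3LYP-D3(BJ)/def2-SVP moves the barrier, counted from the reactant at its lowest located minimum, by 0.8 kcal/mol, which counts as about the same, both in electronic energy in the gas phase.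

With another basis set, the same saddle point carries a 27.2 kcal/mol barrier above the reactant at its lowest located minimum, in electronic energy at B3LYP/6-31G(d)//B3LYP-D3(BJ)/def2-SVP in the gas phase. For the two minima we note a reaction energy of 0.3 kcal/mol between the reactant and the product, each at its lowest located minimum, in electronic energy at B3LYP/6-31G(d)//B3LYP-D3(BJ)/def2-SVP in the gas phase. Set against B3LYP-D3(BJ)/def2-SVP, B3LYP/6-31G(d)//B3LYP-D3(BJ)/def2-SVP raises the barrier, counted from the reactant at its lowest located minimum, by 1.5 kcal/mol, both in electronic energy in the gas phase.

Both parts of the name change next, and on those geometries we find a 27.3 kcal/mol barrier above the reactant at its lowest located minimum, in electronic energy at PBE0-D3(BJ)/def2-TZVP//B3LYP-D3(BJ)/def2-SVP in the gas phase. Beside it we write a reaction energy of 1.0 kcal/mol between the reactant and the product, each at its lowest located minimum, in electronic energy at PBE0-D3(BJ)/def2-TZVP//B3LYP-D3(BJ)/def2-SVP in the gas phase. Set against B3LYP-D3(BJ)/def2-SVP, PBE0-D3(BJ)/def2-TZVP//B3LYP-D3(BJ)/def2-SVP raises the barrier, counted from the reactant at its lowest located minimum, by 1.6 kcal/mol, both in electronic energy in the gas phase.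

One name remains, and there the saddle point stands at a 28.2 kcal/mol barrier above the reactant at its lowest located minimum, in electronic energy at ωB97M-V/def2-TZVP//B3LYP-D3(BJ)/def2-SVP in the gas phase. The product side has a reaction energy of -0.4 kcal/mol between the reactant and the product, each at its lowest located minimum, in electronic energy at ωB97M-V/def2-TZVP//B3LYP-D3(BJ)/def2-SVP in the gas phase. Set against B3LYP-D3(BJ)/def2-SVP, ωB97M-V/def2-TZVP//B3LYP-D3(BJ)/def2-SVP raises the barrier, counted from the reactant at its lowest located minimum, by 2.5 kcal/mol, both in electronic energy in the gas phase.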